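`Fc1c(F)c(F)c(/[CH:6]=[S+:7]/[O-:3])c(F)c1F.CS[CH:2]=[CH2:9]>>CS[C@H:2]1[C@H:6](c2c(F)c(F)c(F)c(F)c2F)[S:7][O:3][CH2:9]1`

`Clc1cccc(/[CH:6]=[S+:7]/[O-:3])c1.CS[CH:2]=[CH2:9]>>CS[C@@H:2]1[C@@H:6](c2cccc(Cl)c2)[S:7][O:3][CH2:9]1`

Read from left to right, both reactions drawn here are of one class: each is a 1,3-dipolar cycloaddition of a sulfine (a thiocarbonyl oxide) to an alkene.

The single change between the two structures is the aryl group on C6: the pentafluorophenyl member carries a benzene ring with fluorine on all five free ring positions, and the 3-chlorophenyl member carries a benzene ring with one chlorine, meta to the ring carbon that is bonded to C6. Everything else in the two drawings is alike. In each member the sulfine is a chain of three atoms, C6, S7 and O3. C6 bears one hydrogen and the aryl group and is joined to S7 by a double bond; S7 has a formal positive charge, and O3, bonded to S7, a formal negative charge. The partner in both members is an alkene with a methylthio group on C2 and a methylene end at C9. Two new bonds form, C6-C2 and O3-C9. C6-S7 drops to a single bond, and C2-C9 drops to a single bond. No bond breaks as drawn. The varied group therefore sits directly on a reacting atom, C6, which gains a bond to C2. Each product is a neutral, saturated ring of five atoms, running C2, C6, S7, O3, C9 and back to C2, with the methylthio group on C2, the aryl group on C6 and a ring methylene at C9.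

Two barriers that lie 1.0 kcal/mol or less apart count as too close to call; no structure is optimised anew in the solvent model: the geometries are the gas-phase ones; all barriers here are electronic energies from one level, B3LYP-D3(BJ)/def2-SVP; a barrier means, for both members, the height above the separated molecules. Each member's transition state is the exo one; the endo paths are not compared here.

For the pentafluorophenyl member the barrier in the gas phase is 11.0 kcal/mol, for the 3-chlorophenyl member it is 9.2 kcal/mol; between the two lies a gap of 1.8 kcal/mol, the 3-chlorophenyl member being the lower.

The pentafluorophenyl member comes to a barrier of 12.2 kcal/mol in a conductor-like polarizable continuum model of toluene, the 3-chlorophenyl member to one of 11.0 kcal/mol: the 3-chlorophenyl member has the lower barrier, by 1.2 kcal/mol.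

The barriers move by +1.2 kcal/mol for the pentafluorophenyl member and by +1.8 kcal/mol for the 3-chlorophenyl member between the gas phase and the conductor-like model of toluene; the 3-chlorophenyl member's barrier less the pentafluorophenyl member's makes a gap of -1.8 kcal/mol before the change and of -1.2 kcal/mol after, a move of 0.6 kcal/mol.

With 436 pairs of 356 reactions of this class counted, barriers move by 1.2 kcal/mol in the median, gaps by 0.3 kcal/mol, each taken without its sign; in eight of ten pairs the gap moves by 0.6 kcal/mol at most; where the gap is called in the gas phase, in 297 pairs, the order holds in the conductor-like model of toluene in 272, turns in none and is too close to call in 25; this pair is one of those counted.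

Turning to a further pair of the class, the gap in the gas phase carries over to the conductor-like model of toluene as it is, within 0.6 kcal/mol in eight cases of ten; a single barrier is another matter: its median move, 1.2 kcal/mol, is at least twice the gap's, 0.3 kcal/mol; none of these numbers says how accurate the continuum model is.

This pair's own move of the gap, 0.6 kcal/mol, lies within the 0.6 kcal/mol that covers eight cases of ten; the 3-chlorophenyl member has the lower barrier in the gas phase and in the conductor-like model of toluene alike: the order holds.

How often such an estimate holds was counted on some computed cases of the class; for further cases it may hold less often.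

A basis as small as def2-SVP describes oxidised sulfur poorly. The gas-phase barriers are better taken from ωB97M-V/def2-TZVP, which on the same geometries gives 22.6 kcal/mol for the pentafluorophenyl member and 21.3 kcal/mol for the 3-chlorophenyl member.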